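`C1CC[C:6](=[CH2:9])[C:5](=[CH2:8])C1.c1ccc([CH:2]=[S:7])cc1`

Which bonds does this step make and lose between its labelled atoms, and what sits at those atoms as drawn?

A phenyl group and a hydrogen sit on C2, which is double-bonded to the sulfur S7, while C8 and C9 are terminal methylene groups, double-bonded to C5 and C6, in `C1CC[C:6](=[CH2:9])[C:5](=[CH2:8])C1.c1ccc([CH:2]=[S:7])cc1>>c1ccc([C@H:2]2[CH2:8][C:5]3=[C:6](CCCC3)[CH2:9][S:7]2)cc1`. As drawn, from left to right, this step is a hetero-Diels-Alder reaction of a diene with a thiocarbonyl compound.

On the left side stand two molecules. The diene `[CH2:8]=[C:5]1CCCC[C:6]1=[CH2:9]` has C5 and C6 as neighbours in a six-membered carbocycle, and each of these two ring carbons carries its methylene group outside the ring. The thiocarbonyl partner `S=Cc1ccccc1` is thiobenzaldehyde. On the right side stands a single molecule, `c1ccc([C@H:2]2[CH2:8][C:5]3=[C:6](CCCC3)[CH2:9][S:7]2)cc1`, a bicycle of two six-membered rings sharing the C5-C6 bond: one ring is all carbon, and the other holds the sulfur.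

Two bonds form. C8-C2 joins one methylene end to the phenyl-bearing carbon, and C9-S7 joins the other methylene end to sulfur. The new ring runs S7, C2, C8, C5, C6, C9. C2-S7 drops to a single bond, C8-C5 drops to a single bond and C6-C9 drops to a single bond, while C5-C6 rises to a double bond.

In the product, the double bond C5-C6 has four carbon substituents, and S7 has two carbon neighbours, C2 and C9. C2 now bears phenyl, hydrogen, S7 and C8, four different groups, and it is a stereocentre, drawn with one configuration.

Reaction energies are differences between the separate, relaxed molecules of the two sides; all energies are electronic energies in the gas phase; the two levels differ in how the energy is computed, not in the structures: the geometries are those of B3LYP-D3(BJ)/def2-SVP. This step's reaction energy reads -27.0 kcal/mol at B3LYP/def2-SVP and -39.1 kcal/mol at B3LYP-D3(BJ)/def2-SVP, a shift of -12.1 kcal/mol. In this class, with 160 steps counted, the shift has its median at -11.5 kcal/mol; -14.2 kcal/mol to -7.9 kcal/mol holds eight of ten; among those counted, this step lies inside that span. On a further step of the class, take 11.5 kcal/mol off the value at B3LYP/def2-SVP, and the result estimates that step's reaction energy at B3LYP-D3(BJ)/def2-SVP, with a margin of 3.6 kcal/mol, as far as that span reaches from the median; the margin is on the shift between the two levels alone, not on how accurate either level is. This step by the rule: -27.0 kcal/mol less 11.5 kcal/mol comes to -38.5 kcal/mol; the calculation at B3LYP-D3(BJ)/def2-SVP has -39.1 kcal/mol; the two values lie 0.6 kcal/mol apart, inside the margin; if the 11.5 kcal/mol is left out, the gap comes to 12.1 kcal/mol.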